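`CCC[CH2:3][S:9][S@@:8](C)=[O:1]`

Start with the groups at the reacting atoms: C3 bears a propyl chain, H3 and a second hydrogen, and S8 bears a methyl group and the oxygen O1, as you can read from `CCC[CH2:3][S:9][S@@:8](C)=[O:1]>>CCC[CH:3]=[S:9].C[S:8][OH:1]`. As drawn, from left to right, this step is a syn elimination of a thiosulfinate over five centres, giving a thiocarbonyl compound and a sulfenic acid. What links the two ends of the starting molecule? A chain of C3, S9 and S8 does, and S8 is drawn with a defined configuration. What do you get on the right? The thiocarbonyl compound has its four-carbon chain ending at C3, doubly bonded to S9, and the sulfenic acid has S8 between the methyl group and O1, with the former H3 on O1. Which bonds change? H3 passes from C3 to O1: C3-H3 breaks and H3-O1 forms. S9-S8 breaks, C3-S9 rises to a double bond, and S8-O1 drops to a single bond. At the saddle point, the reacting atoms form a ring of five atoms.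

Every structure stays as optimised in the gas phase; a solvent model changes the energy alone; every barrier is taken from the reactant at its lowest located minimum; one level serves throughout, B3LYP-D3(BJ)/def2-SVP, and the energies are electronic. The barrier of this step is 19.0 kcal/mol in a conductor-like polarizable continuum model of acetonitrile, 18.3 kcal/mol in the SMD (solvation model based on density) continuum model of acetonitrile; the shift with the change of model is -0.7 kcal/mol. Among the steps counted for the class, 89 in all, the barrier shifts by a median of -0.5 kcal/mol, in eight of ten steps by -0.7 kcal/mol to -0.3 kcal/mol; this step belongs to those counted and lies at the lower edge of that span. Where a further step of this class comes in, the class's rule gives that step's barrier in the SMD model of acetonitrile as the one in the conductor-like model of acetonitrile less 0.5 kcal/mol; the margin on that is 0.2 kcal/mol, the farthest that the span runs from its median; such a margin leaves each model's own error aside. For the step at hand, 19.0 kcal/mol less 0.5 kcal/mol gives 18.5 kcal/mol; computed in the SMD model of acetonitrile, the barrier is 18.3 kcal/mol, and that leaves 0.2 kcal/mol, inside the margin; had nothing been taken off, 0.7 kcal/mol would lie between the two. Oxidised sulfur needs a larger basis than def2-SVP. On the same geometries the more reliable ωB97M-V/def2-TZVP puts this step's gas-phase barrier 9.6 kcal/mol higher than B3LYP-D3(BJ)/def2-SVP does.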